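`C[C:2]1=[N:4][CH2:8][N:6](C)[C:7](=O)[O:1]1`

Let us begin with the ring of atoms in which the bonds change, and walk round it on the board: O1, C2, N4, C8, N6, C7, and back to O1. The starting material is `C[C:2]1=[N:4][CH2:8][N:6](C)[C:7](=O)[O:1]1`, and every one of those atoms is a member of its heterocycle. C2 carries a methyl group, N6 carries another, and C7 carries the carbonyl oxygen that stays outside the ring.

Now we read the products off the drawing: `C[N:6]=[CH2:8]`, `C[C:2]#[N:4]` and `O=[C:7]=[O:1]`. One molecule gives three fragments, so three ring bonds have to go. N6-C7 breaks, C2-O1 breaks, C8-N4 breaks. The ring bonds that lie between them remain and take up what is released. C7-O1 rises to a double bond. C2-N4, drawn double in the heterocycle, is drawn triple in the nitrile. C8-N6 rises to a double bond. At the saddle point the reacting atoms form a ring of six atoms.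

The saddle point and the minima on both sides of it were optimised at B3LYP-D3(BJ)/def2-SVP, and every other level we have is a single point on those structures. That leaves us with our questions. How high is the barrier at the level that found the structures? What do the other levels give on the same structures? How much does the number move from one level to the next?

One convention goes on the board ahead of any energy: unless something else is named, an energy here is an electronic energy at B3LYP-D3(BJ)/def2-SVP in the gas phase, and a barrier is counted from the minimum at the reactant end of the path.

For the climb out of the heterocycle we find a barrier in electronic energy above the minimum at the reactant end of the path at B3LYP-D3(BJ)/def2-SVP in the gas phase that comes to 44.2 kcal/mol. We then take the remaining levels one after another. Next in our order comes a barrier in electronic energy above the minimum at the reactant end of the path at B3LYP/def2-SVP//B3LYP-D3(BJ)/def2-SVP in the gas phase that comes to 44.7 kcal/mol. Changing both functional and basis set, we get a barrier in electronic energy above the minimum at the reactant end of the path at M06-2X/def2-TZVP//B3LYP-D3(BJ)/def2-SVP in the gas phase that comes to 45.1 kcal/mol. The remaining entry is a barrier in electronic energy above the minimum at the reactant end of the path at ωB97M-V/def2-TZVP//B3LYP-D3(BJ)/def2-SVP in the gas phase that comes to 44.1 kcal/mol.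

The reaction energies deserve a line of their own on the board. Across the step the calculation gives an 18.9 kcal/mol reaction energy in electronic energy between the minima at the two ends of the path at B3LYP-D3(BJ)/def2-SVP in the gas phase. Beside it we write a 16.6 kcal/mol reaction energy in electronic energy between the minima at the two ends of the path at B3LYP/def2-SVP//B3LYP-D3(BJ)/def2-SVP in the gas phase. Then there is a 16.6 kcal/mol reaction energy in electronic energy between the minima at the two ends of the path at M06-2X/def2-TZVP//B3LYP-D3(BJ)/def2-SVP in the gas phase. We close that line with a 14.9 kcal/mol reaction energy in electronic energy between the minima at the two ends of the path at ωB97M-V/def2-TZVP//B3LYP-D3(BJ)/def2-SVP in the gas phase.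

Now the shifts of the barrier, in the same order of levels. To start, going from B3LYP-D3(BJ)/def2-SVP to B3LYP/def2-SVP//B3LYP-D3(BJ)/def2-SVP, in electronic energy in the gas phase, moves the barrier, counted from the minimum at the reactant end of the path, by 0.5 kcal/mol, which counts as about the same. Then, going from B3LYP-D3(BJ)/def2-SVP to M06-2X/def2-TZVP//B3LYP-D3(BJ)/def2-SVP, in electronic energy in the gas phase, moves the barrier, counted from the minimum at the reactant end of the path, by 0.9 kcal/mol, which counts as about the same. And to finish, going from B3LYP-D3(BJ)/def2-SVP to ωB97M-V/def2-TZVP//B3LYP-D3(BJ)/def2-SVP, in electronic energy in the gas phase, moves the barrier, counted from the minimum at the reactant end of the path, by 0.1 kcal/mol, which counts as about the same.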